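`Fc1c(F)c(F)c(C[C:4]#[CH:1])c(F)c1F.C1CO[BH:3]O1`

C1 is the end of the alkyne and carries one hydrogen. C4, its neighbour, carries a methylene group, and that methylene is attached to a benzene ring with five fluorine atoms on it. In the second molecule B3 stands between two oxygen atoms, which a two-carbon bridge joins into a ring, and its remaining bond goes to H3. As drawn, the reaction is `Fc1c(F)c(F)c(C[C:4]#[CH:1])c(F)c1F.C1CO[BH:3]O1>>Fc1c(F)c(F)c(C/[CH:4]=[CH:1]/[B:3]2OCCO2)c(F)c1F`.

Reading across the arrow, C1-B3 forms, C4-H3 forms and B3-H3 breaks. C1-C4 is drawn triple on the left and double on the right. The step drawn here, read from left to right, is a hydroboration of an alkyne by a free monomeric borane, boron and hydrogen adding to one side over four centres.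

How high is the barrier of this step, and what does such a height stand on? A number for it names a starting point, a level and a medium. Here energies are given in electronic energy at ωB97M-V/def2-TZVP//B3LYP-D3(BJ)/def2-SVP in the gas phase and a barrier is counted from the separated molecules, unless something else is named. For this step the calculation finds a barrier of 33.0 kcal/mol in electronic energy above the separated molecules at ωB97M-V/def2-TZVP//B3LYP-D3(BJ)/def2-SVP in the gas phase.

Is that count tied to the separated molecules? The minimum at the reactant end of the path is the complex of the two partners, and it offers a second starting point. From this zero the saddle point has a barrier of 40.3 kcal/mol in electronic energy above the complex of the two partners at ωB97M-V/def2-TZVP//B3LYP-D3(BJ)/def2-SVP in the gas phase.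

How far apart do the two zeros lie? Counted from the complex of the two partners the barrier in electronic energy at B3LYP-D3(BJ)/def2-SVP in the gas phase is 9.9 kcal/mol higher than counted from the separated molecules. The depth of the complex is no sharp number here: in a double-zeta basis close partners borrow each other's basis functions, and that lowers both the complex and the transition state by a few kcal/mol against the separated molecules.

What becomes of the height when the structures stay as they are and only the method for the energy changes? One set of structures, the saddle point and the minima on both sides as optimised at B3LYP-D3(BJ)/def2-SVP, gives a barrier in electronic energy above the separated molecules in the gas phase of 30.8 kcal/mol at B3LYP-D3(BJ)/def2-SVP, 38.8 kcal/mol at B3LYP/6-31G(d), 32.8 kcal/mol at B3LYP-D3(BJ)/6-31G(d), 34.3 kcal/mol at M06-2X/def2-TZVP and 33.0 kcal/mol at ωB97M-V/def2-TZVP.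

Each of these values can also be read as a shift against the level that produced the geometries. Taking the levels in turn, with B3LYP-D3(BJ)/def2-SVP as the reference, B3LYP/6-31G(d)//B3LYP-D3(BJ)/def2-SVP gives a barrier, counted from the separated molecules, that is 8.0 kcal/mol higher, in electronic energy in the gas phase. Next, with B3LYP-D3(BJ)/def2-SVP as the reference, B3LYP-D3(BJ)/6-31G(d)//B3LYP-D3(BJ)/def2-SVP gives a barrier, counted from the separated molecules, that is 2.0 kcal/mol higher, in electronic energy in the gas phase. For the third of these comparisons, with B3LYP-D3(BJ)/def2-SVP as the reference, M06-2X/def2-TZVP//B3LYP-D3(BJ)/def2-SVP gives a barrier, counted from the separated molecules, that is 3.5 kcal/mol higher, in electronic energy in the gas phase.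

What does a surrounding continuum do to the height? There are two solvents to ask about, each in two models. For the first solvent, the barrier, counted from the separated molecules, moves by 0.9 kcal/mol on the way from the gas phase into a conductor-like polarizable continuum model of acetonitrile, at B3LYP-D3(BJ)/def2-SVP, in electronic energy: the two values count as about the same. In its second model, the barrier, counted from the separated molecules, moves by 0.8 kcal/mol on the way from the gas phase into the SMD (solvation model based on density) continuum model of acetonitrile, at B3LYP-D3(BJ)/def2-SVP, in electronic energy: the two values count as about the same. Turning to the other solvent, the barrier, counted from the separated molecules, moves by 0.5 kcal/mol on the way from the gas phase into a conductor-like polarizable continuum model of toluene, at B3LYP-D3(BJ)/def2-SVP, in electronic energy: the two values count as about the same. In the second model of that solvent, the barrier, counted from the separated molecules, moves by 0.5 kcal/mol on the way from the gas phase into the SMD (solvation model based on density) continuum model of toluene, at B3LYP-D3(BJ)/def2-SVP, in electronic energy: the two values count as about the same.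

Where does the step lead? It ends in `Fc1c(F)c(F)c(C/[CH:4]=[CH:1]/[B:3]2OCCO2)c(F)c1F`, with B3 now bonded to C1 and the former H3 now bonded to C4. The step has a reaction energy of -44.7 kcal/mol in electronic energy between the minima at the two ends of the path at B3LYP-D3(BJ)/def2-SVP in the gas phase. The step also has a reaction energy of -43.8 kcal/mol in electronic energy between the minima at the two ends of the path at ωB97M-V/def2-TZVP//B3LYP-D3(BJ)/def2-SVP in the gas phase.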